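The 2-chlorophenyl member is `C[N:2]([C:5](c1ccccc1Cl)=[O:3])[SiH:1](C)C>>C/[N:2]=[C:5](\c1ccccc1Cl)[O:3][SiH:1](C)C`, and the hydrogen member is `C[N:2]([CH:5]=[O:3])[SiH:1](C)C>>C/[N:2]=[CH:5]/[O:3][SiH:1](C)C`. Taken from left to right as drawn, the one reaction is a 1,3-shift of a silyl group from nitrogen to oxygen and so is the other. The single change between the two members is the group on C5: a 2-chlorophenyl group in the 2-chlorophenyl member, a hydrogen atom in the hydrogen member. Each reaction has one molecule on its left-hand side and one on its right-hand side, and the two sides of a reaction are isomers, built from the same atoms. On the left-hand side stands an amide whose nitrogen, N2, bears the dimethylsilyl group through Si1. On the right-hand side stands a molecule whose dimethylsilyl group is bound through oxygen. The right-hand side has the new Si1-O3 bond, and the Si1-N2 bond is gone. N2-C5 rises to a double bond, and C5-O3 drops to a single bond. In both members and on both sides, the changed group stands directly on C5, an atom whose bonds change. Si1 has no bond to C5: N2 lies between them on the left-hand side, O3 on the right-hand side. In the 2-chlorophenyl group, the chlorine stands on the ring carbon adjacent to the one bonded to C5. The four numbers rest on the structures optimised at B3LYP-D3(BJ)/def2-SVP, on which the harmonic frequencies are computed at the same level; the four reaction energies are computed at B3LYP-D3(BJ)/def2-SVP for the gas phase; right-hand side less left-hand side, taken between the reactant and the product, each at its lowest located minimum: that is either member's reaction energy; two reaction energies within 1.0 kcal/mol of each other are too close to call; otherwise the more negative one is named as the lower; free energy is meant at 298.15 K, with each molecule as an ideal gas at 1 atm. In electronic energy the 2-chlorophenyl member shows a reaction energy of 4.0 kcal/mol, the hydrogen member one of 4.7 kcal/mol; with a difference of 0.7 kcal/mol no lower member is named. In free energy the reaction energy of the 2-chlorophenyl member is 3.1 kcal/mol and that of the hydrogen member 4.5 kcal/mol: a difference of 1.4 kcal/mol, and the 2-chlorophenyl member lies lower. Subtracting the 2-chlorophenyl member's reaction energy from the hydrogen member's gives the energy of a formal exchange: the hydrogen member's reaction forwards, the 2-chlorophenyl member's backwards. On going from electronic energy to free energy the reaction energy of the 2-chlorophenyl member shifts by -0.9 kcal/mol, the one of the hydrogen member by -0.2 kcal/mol: the difference goes from +0.7 kcal/mol to +1.4 kcal/mol, a change of 0.7 kcal/mol. In this class, where 216 pairs of 160 reactions are counted, by size, reaction energies shift by 0.9 kcal/mol in the median and differences change by 0.5 kcal/mol; eight in ten differences change by no more than 1.0 kcal/mol; ranking is possible in electronic energy for 95 pairs: in free energy the ranking comes out the same in 66, opposite in none, too close to call in 29; this pair was itself counted. For a pair of the class that was not counted, the difference in electronic energy serves as the estimate in free energy, to within 1.0 kcal/mol eight times out of ten; of the 95 ranked pairs the ranking survives in 66; the 0.5 kcal/mol of a difference compares with 0.9 kcal/mol for a reaction energy on its own: larger, though not double; the 1.0 kcal/mol reflects how the differences scatter, not how accurate the harmonic treatment is. In this pair the difference changes by 0.7 kcal/mol, within the rule's 1.0 kcal/mol; in electronic energy no lower member can be named, while in free energy the 2-chlorophenyl member lies lower.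

How often such an estimate holds was counted on some computed cases of the class; for further cases it may hold less often.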